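Start with what sits on and next to the reacting atoms in the reaction as drawn: `C/[C:9](CC#N)=[S+:6]\[O-:7].c1coc([C:3]#[CH:5])n1>>C[C@:9]1(CC#N)[S:6][O:7][C:3](c2ncco2)=[CH:5]1`. The step drawn here, read from left to right, is a 1,3-dipolar cycloaddition of a sulfine (a thiocarbonyl oxide) to an alkyne.

What is the sulfine made of? Its three reacting atoms form the chain C9, S6, O7. C9 carries a methyl group and a cyanomethyl group, which is a methylene with a cyano group on its end, and C9 is doubly bonded to S6. S6 bears the formal positive charge, and O7, at the end of the chain, bears the formal negative charge.

And the alkyne? You are looking at a terminal one: C5 bears a hydrogen, and C3 bears an oxazole ring, joined through the ring carbon that stands between the ring oxygen and the ring nitrogen. The methyl group, the cyano group and the oxazole ring stay as drawn on both sides of the arrow.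

Which bonds change? Two bonds form, and the labels tell you which ends meet. C9-C5 forms between the carbon end of the sulfine and the hydrogen-bearing alkyne carbon. O7-C3 forms between the oxygen end of the sulfine and the alkyne carbon that bears the oxazole ring. C9-S6 drops to a single bond. C5-C3, a triple bond on the left, stands as a double bond on the right. As drawn, S6 and O7 are singly bonded on both sides, and the product carries no formal charges. At the saddle point the reacting atoms form a ring of five atoms.

What is new in the product? A ring runs through C9, S6, O7, C3 and C5, with a stereocentre at C9, which keeps its methyl and cyanomethyl groups, and with the oxazole ring on C3 of the ring's double bond.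

In this class two molecules meet at the saddle point; level, geometries and harmonic frequencies: B3LYP-D3(BJ)/def2-SVP, gas phase; both barriers count from the separated molecules. Zero-point energy is what a molecule's vibrations keep at absolute zero; a barrier takes in its change from starting point to saddle point. This reaction's barrier: 12.7 kcal/mol in electronic energy, 13.4 kcal/mol with zero-point energy; the correction is +0.7 kcal/mol. 615 reactions counted for the class: a median correction of +1.0 kcal/mol, four in five between +0.7 kcal/mol and +1.3 kcal/mol. A margin of 0.3 kcal/mol around the electronic barrier plus 1.0 kcal/mol took in at least four in five of these reactions: keep it for a further reaction. Here: 12.7 kcal/mol plus 1.0 kcal/mol makes 13.7 kcal/mol, against 13.4 kcal/mol computed: 0.3 kcal/mol apart, inside the margin. A basis as small as def2-SVP describes oxidised sulfur poorly. This step's electronic barrier is better taken from ωB97M-V/def2-TZVP, which on the same geometries gives 23.2 kcal/mol.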